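Which bonds have to be made and broken in `CC(C)(C)[C:5](=[CH2:6])[CH-:1][N+:2](C)=[CH2:9]>>CC(C)(C)[C:5]1=[CH:1][N:2](C)[CH2:9][CH2:6]1`?

The step drawn here, read from left to right, is a 1,5-electrocyclisation of a C-vinyl azomethine ylide.

C9-C6 is the one bond to be made, and no bond breaks outright. Three other bonds change order: C1-C5 rises to a double bond, N2-C9 drops to a single bond, and C5-C6 drops to a single bond.

What does the reactant offer these bonds? In `[CH2:6]=[C:5]([CH-:1][N+:2](=[CH2:9])C)C(C)(C)C` the chain of atoms runs C6, C5, C1, N2, C9, with a methylene end at each terminus. C6 is joined to C5 by a double bond, and C9 is joined to N2 by a double bond. Between these two double bonds stands C1, which carries the formal negative charge, while N2 carries the formal positive charge.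

What sits on these atoms besides the chain itself? C5 bears a tert-butyl group and N2 bears a methyl group. C1 bears one hydrogen, and C6 and C9 bear two hydrogens each. The chain has no other substituent.

What is new in the product? The molecule `C[N:2]1[CH:1]=[C:5](C(C)(C)C)[CH2:6][CH2:9]1` has a five-membered ring, closed by C9-C6, and the ring holds C5, C1, N2, C9 and C6. Its one carbon-carbon double bond is C1-C5, with the tert-butyl group on C5 and a hydrogen on C1. The formal charges are gone, and N2 is now a neutral ring nitrogen bearing its methyl group.

Electronic energies in the gas phase, barriers from the reactant at its lowest located minimum; both levels on geometries from B3LYP-D3(BJ)/def2-SVP.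

At B3LYP-D3(BJ)/def2-SVP this step's barrier is 9.9 kcal/mol, at ωB97M-V/def2-TZVP 9.6 kcal/mol: a move by -0.3 kcal/mol.

In its class, 93 steps computed alike, the same change comes to -1.6 kcal/mol in the median and to between -1.9 kcal/mol and -0.6 kcal/mol in eight of ten: this step lies over the upper end of that span.

The barrier at B3LYP-D3(BJ)/def2-SVP with the class's median added came within 1.0 kcal/mol of the barrier at ωB97M-V/def2-TZVP in eight of ten or more of these steps: allow for as much on a next step of the class.

For this step the sum is 8.3 kcal/mol and the barrier at ωB97M-V/def2-TZVP 9.6 kcal/mol: 1.3 kcal/mol apart, outside the allowance; with nothing added the two barriers lie 0.3 kcal/mol apart; this step is one of the 93 steps counted.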